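`COC(=O)c1ccc([C@H:5]2O[CH2:6][CH:1]=[CH:9]2)cc1`

Start with C5. This ring carbon carries H5, the ring oxygen, C9 and a benzene ring, and that benzene ring bears a methyl ester group at the position opposite. C6 stands on the other side of the same oxygen and carries H6, a second hydrogen and C1. C1 and C9 are joined by the double bond of the ring, and each of them carries one hydrogen. The ring of `COC(=O)c1ccc([C@@H:5]2[CH:9]=[CH:1][CH2:6]O2)cc1` has five members, one of them oxygen. So the two hydrogens that leave sit on the two saturated ring carbons, and each of those carbons is bonded to the oxygen.

Which bonds must change to reach the drawn products, `COC(=O)c1ccc(-[c:5]2[cH:9][cH:1][cH:6]o2)cc1` and `[H][H]`? H5-C5 breaks, C6-H6 breaks and H5-H6 forms. Inside the ring, C5-C9 rises to a double bond, C1-C6 rises to a double bond, and C9-C1 drops to a single bond. The ring oxygen keeps both of its bonds, the ester group stays untouched, and the aryl group stays on C5. C5 ends with no hydrogen and C6 with one, which leaves a furan ring.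

The step drawn here, read from left to right, is a loss of dihydrogen from a five-membered ring (a 1,4-elimination across the ring).

What would the path look like from these structures alone? The forecaster reasoned that the two hydrogens would leave in a single cyclic motion. It concluded that no intermediate could intervene, and it argued that any stepwise version would require a radical or ionic species. The forecaster expected one stage and one transition state.

How would the two hydrogens differ? The forecaster reasoned that H5-C5 would be the weaker bond of the two. It pictured the aryl group and the ring oxygen as neighbours that would both weaken that bond, while C6 would have the ring oxygen alone. It argued that any electron deficiency or radical character growing at C5 should spread into the arene. From this it expected H5 to move first and H5-H6 to be completed late.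

And the saddle? The forecaster expected the transition state to sit roughly midway, like neither reactant nor product. It reasoned that H5-H6 would be only partly formed there while H5-C5 and C6-H6 would be stretched, and it judged that this mismatch would set the height of the barrier.

Now the calculation. Energies are given in electronic energy at B3LYP-D3(BJ)/def2-SVP in the gas phase, unless something else is named, and a barrier is counted from the minimum at the reactant end of the path. Bond orders are Wiberg bond orders in the IAO basis.

How many stages does the path have? The blind forecast that the path would run in one stage holds: the path runs in one stage.

Where does the transition state lie? The transition state lies at 38% of the stretch of the path in which the bonds change. The three bonds to look at there are H5-H6, H5-C5 and C6-H6. At 38% of the stretch of the path in which the bonds change the electronic energy at B3LYP-D3(BJ)/def2-SVP in the gas phase is 48.2 kcal/mol above the minimum at the reactant end of the path, with H5-H6 at 1.07 Å (bond order 0.40), H5-C5 at 1.52 Å (0.45), C6-H6 at 1.46 Å (0.49). The blind forecast that the transition state would be central holds: judged by how far the bond changes have come, the transition state is central.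

How high is this saddle? The climb to it comes out as a 48.2 kcal/mol barrier in electronic energy above the minimum at the reactant end of the path at B3LYP-D3(BJ)/def2-SVP in the gas phase. Beside it stands a 51.8 kcal/mol barrier in electronic energy above the minimum at the reactant end of the path at ωB97M-V/def2-TZVP//B3LYP-D3(BJ)/def2-SVP in the gas phase. For the height itself, the blind forecast of 47.0 kcal/mol for the barrier in electronic energy above the minimum at the reactant end of the path at B3LYP-D3(BJ)/def2-SVP in the gas phase was 1.2 kcal/mol too low, which counts as a hit.

Do the two breaking bonds change one after the other? Along the path H5-C5 and C6-H6 change together. At the saddle the picture is the same: at the transition state, H5-C5 and C6-H6 are about equally far along. Each bond can also be placed by the moment of its midpoint. H5-C5 reaches half of its change at 37% of the stretch of the path in which the bonds change, C6-H6 reaches half of its change at 39% of that stretch, and H5-H6 reaches half of its change at 43% of that stretch.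

Now the sequence. The blind forecast that H5-C5 would change before H5-H6 along the path has the numbers leaning in its favour: they put H5-C5 ahead, though not by enough on every measure for a firm call.

Past the saddle, the same three bonds are the ones to read once more, with the two hydrogens now paired and their carbons behind them. At 92% of the stretch of the path in which the bonds change the electronic energy at B3LYP-D3(BJ)/def2-SVP in the gas phase is 22.0 kcal/mol above the minimum at the reactant end of the path, with H5-H6 at 0.77 Å (bond order 0.91), H5-C5 at 2.05 Å (0.05), C6-H6 at 2.02 Å (0.06). At 92% of that stretch the path is not yet at its end: the energy there lies 16.2 kcal/mol above the minimum at the product end of the path. The calculation finds a 5.8 kcal/mol reaction energy in electronic energy between the minima at the two ends of the path at B3LYP-D3(BJ)/def2-SVP in the gas phase.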